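`CO/[CH:7]=[CH:3]\[O:5][CH2:1]/[CH:4]=[CH:2]/C>>CO[C@H:7]([C@@H:2](C)[CH:4]=[CH2:1])[CH:3]=[O:5]`

`C/[CH:2]=[CH:4]/[CH2:1][O:5]/[CH:3]=[CH:7]\C(F)(F)F>>C[C@@H:2]([CH:4]=[CH2:1])[C@@H:7](C(F)(F)F)[CH:3]=[O:5]`

Each of the two reactions drawn here, read from left to right, is a Claisen-type [3,3]-sigmatropic rearrangement of an allyl vinyl or allyl aryl ether, sulfide or amine.

The single change between the two structures is the group on C7, an atom that gains a bond in the reaction: methoxy in the methoxy member, trifluoromethyl in the trifluoromethyl member. The rest of the drawing is shared, so one description covers both. Each reactant is an ether with O5 as the link between two arms. The allyl arm is built from C1, C4 and C2: C1 is the methylene on O5, the double bond runs from C4 to C2, and C2 carries a methyl group. The vinyl arm is short: C3 sits on O5, and its double bond runs to C7.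

Bond changes, for my own reference: C7-C2 forms and O5-C1 breaks. C3-O5 rises to a double bond, and so does C1-C4. C7-C3 drops to a single bond, and so does C4-C2.

Each product is an aldehyde with its carbonyl group made of C3 and O5. C3 is attached to C7, and C7 is now attached to C2. On C2 sit the methyl group and a vinyl group made of C4 and C1, with C1 as the terminal methylene.

The two barriers have the same kind of zero: the reactant at its lowest located minimum; a gap is called only where it is larger than 1.0 kcal/mol; no structure is optimised anew for either level: the geometries are those of B3LYP-D3(BJ)/def2-SVP; electronic energy and the gas phase apply to every barrier here.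

At B3LYP/def2-SVP one finds a barrier of 29.9 kcal/mol for the methoxy member and of 32.4 kcal/mol for the trifluoromethyl member; the gap is 2.5 kcal/mol, and the lower barrier is the methoxy member's.

For the methoxy member the barrier at B3LYP-D3(BJ)/def2-SVP is 25.7 kcal/mol, for the trifluoromethyl member it is 27.4 kcal/mol; the gap is 1.7 kcal/mol, and the lower barrier is the methoxy member's.

The change from B3LYP/def2-SVP to B3LYP-D3(BJ)/def2-SVP moves the methoxy member's barrier by -4.2 kcal/mol and the trifluoromethyl member's by -5.0 kcal/mol; with its sign, as the trifluoromethyl member's barrier less the methoxy member's, the gap reads +2.5 kcal/mol and then +1.7 kcal/mol: a move of 0.8 kcal/mol.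

Among 1,500 counted pairs that 1,538 reactions of the class form, the median size of a barrier's move is 3.3 kcal/mol, that of a gap's move 0.5 kcal/mol; 1.0 kcal/mol or less is the move of eight gaps in ten; where the gap is called at B3LYP/def2-SVP, in 877 pairs, the order holds at B3LYP-D3(BJ)/def2-SVP in 732, turns in none and is too close to call in 145; this pair is among those counted.

With a further pair of the class in view, the estimate of the gap at B3LYP-D3(BJ)/def2-SVP is the gap at B3LYP/def2-SVP, to within 1.0 kcal/mol in eight cases of ten; against a gap's 0.5 kcal/mol, a barrier's own median move is 3.3 kcal/mol: twice as much or more; how true either level is lies outside these numbers.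

For this pair the gap's move is 0.8 kcal/mol: within the 1.0 kcal/mol that covers eight cases of ten; and the order stands: the lower barrier is the methoxy member's at B3LYP/def2-SVP and at B3LYP-D3(BJ)/def2-SVP.

How often such an estimate holds was counted on some computed cases of the class; for further cases it may hold less often.

The members are compared by their boat transition states, and the chair ones are left out.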